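Question: for the fragmentation `CC[CH2:4][O:9][C:1](N)=O>>CC[CH:4]=[O:9].N[CH:1]=O`, what would somebody who sees only the structures say about the barrier, about the two bonds to the migrating hydrogen and about the look of the transition state, and what does the calculation give?

The forecaster reasoned that H4 would be handed between two carbons joined by a single bridging oxygen. To the forecaster this meant a tight ring of four atoms, and it reasoned that the hydrogen would have to bridge the two carbons at an acute angle. The forecaster pictured H4 as a hydride-like entity moving toward the carbonyl carbon. It reasoned that the amino group should make that carbon a poorer acceptor of hydride than an ordinary ester carbon, so the barrier was expected to be high. The forecaster thought that the ethyl group would give the developing carbonyl slight help and would do nothing to open the ring. It also argued that strong sigma bonds have to be given up. For the position, the forecaster concluded that the transition state should be central, with H4 shared between the two carbons. The two distances to H4 were expected to be close to one another, with the new bond guessed as the slightly longer of the two.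

Now the structures as drawn. The reactant is `CC[CH2:4][O:9][C:1](N)=O`, and the products are `CC[CH:4]=[O:9]` and `N[CH:1]=O`. In the reactant, O9 links C4 and C1, and H4 sits on C4. Between reactant and products, C1-H4 forms, C4-H4 breaks and C1-O9 breaks. C4-O9 rises to a double bond. The four reacting atoms C4, H4, C1 and O9 make up the ring at the saddle point.

For the geometry of that ring the calculation gives 1.38 Å for C1-H4 and 1.34 Å for C4-H4 and 1.90 Å for C1-O9 at the transition state. On what the next numbers mean: the charges are IAO charges and the bond orders are of Wiberg's kind, in the IAO basis, at B3LYP-D3(BJ)/def2-SVP on the data set's geometries. At the saddle point the calculation finds a C1-H4 bond order of 0.37 at the transition state, a C4-H4 bond order of 0.44 and a C1-O9 bond order of 0.34. The remaining side of the ring has a C4-O9 bond order of 1.17. On how much of its change each bond to H4 has made: C1-H4 has made 42% of its change in bond order, and C4-H4 has made 53% of its change in bond order. For the bond to oxygen, C1-O9 has made 67% of its change in bond order. On the two bonds at C1: at the transition state, C1-O9 is further along than C1-H4. Over the ring, the three forming and breaking bonds have made 54% of their change in bond order on average at the transition state. The charges the calculation gives are 0.07 e on H4 and 0.52 e on C1.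

The question of height comes next, and it needs a convention: barriers are counted from the reactant as the data set optimised it on its own; unless something else is named they are given in electronic energy, in the gas phase, at B3LYP-D3/TZVP. The saddle point and the energies, at B3LYP-D3/TZVP, come from the RGD1 data set, which assigned the saddle point to this reaction with a trained classifier and reports no path followed from it at a DFT level; ours, on the data set's geometries, are the bond orders and charges, at B3LYP-D3(BJ)/def2-SVP. For the forward direction the calculation gives an 85.4 kcal/mol barrier in electronic energy at B3LYP-D3/TZVP in the gas phase (above the reactant as the data set optimised it on its own). Between the two sides it gives a reaction energy of 20.8 kcal/mol in electronic energy at B3LYP-D3/TZVP in the gas phase (between the molecules of the two sides, each as the data set optimised it on its own). For the way back there is a reverse barrier in electronic energy at B3LYP-D3/TZVP in the gas phase (above the separate products, each as the data set optimised it on its own) that comes to 64.6 kcal/mol.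

The verdicts, item by item. On the forming bond: the blind forecast of 1.40 Å for C1-H4 at the transition state is 0.02 Å longer than the calculated value and counts as a hit. On the breaking bond to hydrogen: the forecast of 1.35 Å for C4-H4 is 0.01 Å longer than the calculated value and counts as a hit. On the position of the saddle point: the blind forecast that the transition state would be central holds: this is a central transition state. On the barrier: the blind forecast of 65.0 kcal/mol for the barrier in electronic energy at B3LYP-D3/TZVP in the gas phase (above the reactant as the data set optimised it on its own) lies 20.4 kcal/mol under the calculated value.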